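`CN(C)C(=O)[C:11](/[CH:4]=[CH:5]\[CH:9]=[CH2:2])=[CH:3]/[CH:7]=[CH2:10]`

The one substituent on the carbon chain is a dimethylamide group, and it stands on C11, an inner atom of the chain: `CN(C)C(=O)[C:11](/[CH:4]=[CH:5]\[CH:9]=[CH2:2])=[CH:3]/[CH:7]=[CH2:10]>>CN(C)C(=O)[C:11]1=[CH:4]/[CH:5]=[CH:9]\[CH2:2][CH2:10]/[CH:7]=[CH:3]\1`. The chain runs C2, C9, C5, C4, C11, C3, C7, C10, which places C11 three bonds from C10 and four bonds from C2. The two ends, C2 and C10, are methylene ends and carry no group. The new bond is C2-C10, and it forms in this step. The product holds an eight-membered ring. C2-C9, C5-C4, C11-C3 and C7-C10 each drop to a single bond, while C9-C5, C4-C11 and C3-C7 each rise to a double bond. As drawn, from left to right, this step is an 8 pi electrocyclic ring closure of an octatetraene. The barrier is counted from the lowest conformer of the tetraene; the reactant end of the computed path is a coiled form of the chain that lies above that conformer, so the small height over that end is not the barrier of the reaction.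

Throughout, the bond orders are of Wiberg's kind, in the IAO basis and the charges are IAO charges, at B3LYP-D3(BJ)/def2-SVP. How far has C2-C10 come at the transition state? Where do the bonds along the chain stand there, and where between reactant and product does the saddle point lie?

The optimised saddle point has a C2-C10 distance of 2.33 Å at the transition state and a C2-C10 bond order of 0.30. The product has a C2-C10 distance of 1.53 Å at the product end of the path. C2-C10 has covered 28% of the way to its product bond order at the transition state. Along the chain, the two outer double bonds show a C2-C9 bond order of 1.55 and a C7-C10 bond order of 1.54. The two inner double bonds show a C5-C4 bond order of 1.51 and a C11-C3 bond order of 1.45. The three bonds between them show a C9-C5 bond order of 1.33, a C4-C11 bond order of 1.31 and a C3-C7 bond order of 1.34. On the position of the saddle point, the calculation is plain: this is an early transition state.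

How high, then, is the climb to it? Here, unless the sentence names something else, read every energy as free energy (harmonic, 1 atm) at ωB97M-V/def2-TZVP on geometries from B3LYP-D3(BJ)/def2-SVP in the gas phase and every barrier as measured from the reactant at its lowest located minimum. The calculation arrives at an 18.8 kcal/mol barrier at ωB97M-V/def2-TZVP//B3LYP-D3(BJ)/def2-SVP in the gas phase, in free energy (harmonic, 1 atm), above the reactant at its lowest located minimum. Does a surrounding medium move that height? The barrier, counted from the reactant at its lowest located minimum, moves by 0.3 kcal/mol on the way from the gas phase into the SMD (solvation model based on density) continuum model of acetonitrile, at B3LYP-D3(BJ)/def2-SVP, in electronic energy: the two values count as about the same. Where does the step end? The eight-membered ring comes with a reaction energy of -11.1 kcal/mol at ωB97M-V/def2-TZVP//B3LYP-D3(BJ)/def2-SVP in the gas phase, in free energy (harmonic, 1 atm), between the reactant and the product, each at its lowest located minimum.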